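Structures first. In `[CH:7]#[C:6][C:8]([NH2:4])=O` the amino nitrogen N4 sits on the carbonyl carbon C8, C8 is bonded to the alkyne carbon C6, and the triple bond runs from C6 out to C7, which carries a hydrogen. In `C[C:7]#[C:6][C:8]([NH2:4])=O` the same atoms are there, and C7 carries a methyl group. That is the one change, and it sits directly on an atom that gains a bond. The drawings say what must happen in both members: N4-C8 breaks and a new bond forms between N4 and C7. The nitrogen ends up at the other end of the three-carbon chain, and the products are `[NH2:4][CH:7]=[C:6]=[C:8]=O` for the hydrogen member and `C[C:7]([NH2:4])=[C:6]=[C:8]=O` for the methyl member. At the transition state N4, C8, C6 and C7 make a ring of four atoms.

The forecaster pictured C7 as a carbon attacked by the nitrogen, and mistakenly had negative charge gathering on it, though such an attack pushes that charge onto C6. In the forecaster's picture, the methyl group was expected to make C7 a poorer acceptor and to destabilise that charge. It should also add a contact near the approaching nitrogen that a hydrogen would lack. The forecaster concluded that the hydrogen member would have the lower barrier. The forecaster judged the methyl group a weak donor of no great size and guessed a gap to match.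

Barriers are counted from the minimum at the reactant end of the path; unless something else is named they are given in electronic energy, in the gas phase, at ωB97M-V/def2-TZVP//B3LYP-D3(BJ)/def2-SVP. First the order of the two members: the blind forecast that the hydrogen member would have the lower barrier does not hold: the barrier in electronic energy above the minimum at the reactant end of the path at ωB97M-V/def2-TZVP//B3LYP-D3(BJ)/def2-SVP in the gas phase for the hydrogen member, 65.0 kcal/mol, is higher than that for the methyl member, 63.1 kcal/mol. The blind forecast of 2.0 kcal/mol for the gap by which the hydrogen member would lie below the other, both barriers taken in electronic energy above the minimum at the reactant end of the path at ωB97M-V/def2-TZVP//B3LYP-D3(BJ)/def2-SVP in the gas phase, came out 3.9 kcal/mol too large. Setting the two barriers side by side in the calculation, the barrier in electronic energy above the minimum at the reactant end of the path at ωB97M-V/def2-TZVP//B3LYP-D3(BJ)/def2-SVP in the gas phase of the methyl member lies 1.9 kcal/mol below that of the hydrogen member.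

Now the two transition states, one bond at a time. The bond orders are of Wiberg's kind, in the IAO basis, at B3LYP-D3(BJ)/def2-SVP. The methyl group sits on C7. The next bond to ask about is the new one between N4 and C7. The share of its change in bond order that N4-C7 has made at the transition state of the hydrogen member, 37%, and the share of its change in bond order that C7-N4 has made at the transition state of the methyl member, 39%, are about the same. At the carbonyl end of the chain, the share of its change in bond order that N4-C8 has made at the transition state of the hydrogen member, 34%, and the share of its change in bond order that C8-N4 has made at the transition state of the methyl member, 36%, are about the same. Taking the two bonds as a pair, the mean share of their change in bond order that the two forming and breaking bonds have made at the transition state of the hydrogen member, 36%, and that at the transition state of the methyl member, 38%, are about the same. The transition state is early in both members. On how evenly the two bonds change, the synchronicity at the transition state of the hydrogen member, 0.96, and that at the transition state of the methyl member, 0.96, are about the same.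

Then the far end of the path. In the calculation, the reaction energy in electronic energy between the minima at the two ends of the path at ωB97M-V/def2-TZVP//B3LYP-D3(BJ)/def2-SVP in the gas phase for the hydrogen member, 1.7 kcal/mol, is lower than that for the methyl member, 4.0 kcal/mol.

One more look, at the level used for the geometries. The hydrogen member has a barrier of 66.2 kcal/mol in electronic energy above the minimum at the reactant end of the path at B3LYP-D3(BJ)/def2-SVP in the gas phase for the hydrogen member. The methyl member has a barrier of 64.7 kcal/mol in electronic energy above the minimum at the reactant end of the path at B3LYP-D3(BJ)/def2-SVP in the gas phase for the methyl member.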